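Of the bonds that are made and broken in `C/[CH:9]=[CH:6]\[CH:7]=[CH:4]/O>>C[CH:9]1[CH:4](O)[CH:7]=[CH:6]1`, one is new outright, and the other three keep their atoms and change order. The new bond is C4-C9, and it joins the two ends of the chain of four carbons C9, C6, C7 and C4. The reactant has two carbon-carbon double bonds, C6-C9 and C4-C7, linked through C7-C6. C4-C7 drops to a single bond. C6-C9 drops to a single bond as well. C7-C6, drawn as a single bond in the reactant, rises to a double bond. The methyl group stands on C9 and the hydroxyl group on C4, and both groups stay on their carbons. The product, `C[CH:9]1[CH:6]=[CH:7][CH:4]1O`, has a four-membered ring of C9, C4, C7 and C6, with one double bond left in it.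

The saddle point and the minima on both sides of it were optimised at B3LYP-D3(BJ)/def2-SVP in gas phase. At that saddle point the reacting atoms form a ring of four atoms. Every other level named below is a single point on those same structures: the atoms stay where they are, and only the energy evaluated on them differs. How high is the barrier to this ring closure? How large is the reaction energy between the two ends of the path? And how far does each number differ from level to level?

What follows is electronic energy at B3LYP-D3(BJ)/def2-SVP in the gas phase wherever nothing else is named, with each barrier counted from the minimum at the reactant end of the path. For the ring closure the calculation gives a barrier of 58.7 kcal/mol in electronic energy above the minimum at the reactant end of the path at B3LYP-D3(BJ)/def2-SVP in the gas phase. The two ends of the path are separated by a reaction energy of 14.2 kcal/mol in electronic energy between the minima at the two ends of the path at B3LYP-D3(BJ)/def2-SVP in the gas phase.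

Now a second level for the same saddle point and the same two minima. This calculation yields a barrier of 59.3 kcal/mol in electronic energy above the minimum at the reactant end of the path at B3LYP/def2-SVP//B3LYP-D3(BJ)/def2-SVP in the gas phase. For the two ends of the path it yields a reaction energy of 14.0 kcal/mol in electronic energy between the minima at the two ends of the path at B3LYP/def2-SVP//B3LYP-D3(BJ)/def2-SVP in the gas phase. What does the term that separates these two levels contribute to the barrier? At B3LYP-D3(BJ)/def2-SVP, in electronic energy, the D3(BJ) dispersion term moves the barrier, counted from the minimum at the reactant end of the path, by 0.5 kcal/mol, which counts as about the same.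

Two further levels remain, and each of them differs from the level of the geometry in both functional and basis set. What do they give for the same saddle point and the same two minima? One of them comes to a barrier of 61.1 kcal/mol in electronic energy above the minimum at the reactant end of the path at M06-2X/def2-TZVP//B3LYP-D3(BJ)/def2-SVP in the gas phase. Its figure for the two ends is a reaction energy of 11.8 kcal/mol in electronic energy between the minima at the two ends of the path at M06-2X/def2-TZVP//B3LYP-D3(BJ)/def2-SVP in the gas phase. In electronic energy in the gas phase, the change from B3LYP-D3(BJ)/def2-SVP to M06-2X/def2-TZVP//B3LYP-D3(BJ)/def2-SVP raises the barrier, counted from the minimum at the reactant end of the path, by 2.4 kcal/mol. The other comes to a barrier of 59.6 kcal/mol in electronic energy above the minimum at the reactant end of the path at ωB97M-V/def2-TZVP//B3LYP-D3(BJ)/def2-SVP in the gas phase. Its figure for the two ends is a reaction energy of 9.9 kcal/mol in electronic energy between the minima at the two ends of the path at ωB97M-V/def2-TZVP//B3LYP-D3(BJ)/def2-SVP in the gas phase. In electronic energy in the gas phase, the change from B3LYP-D3(BJ)/def2-SVP to ωB97M-V/def2-TZVP//B3LYP-D3(BJ)/def2-SVP moves the barrier, counted from the minimum at the reactant end of the path, by 0.9 kcal/mol, which counts as about the same.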